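`CCC[C:8]1=[C:7](C#N)[C:10](=[O:3])[C:1](=[O:6])[O:4]1>>CCC[C:8]([C:7](C#N)=[C:10]=[O:3])=[O:4].[C-:1]#[O+:6]`

`COc1cccc([C:8]2=[C:7](C#N)[C:10](=[O:3])[C:1](=[O:6])[O:4]2)c1>>COc1cccc([C:8]([C:7](C#N)=[C:10]=[O:3])=[O:4])c1.[C-:1]#[O+:6]`

The pair shown is made of two reactions of a single class: from left to right as drawn, a loss of carbon monoxide from a furan-2,3-dione to an alpha-oxoketene each time.

The single change between the two structures is one group: a propyl group in the propyl member, a 3-methoxyphenyl group in the 3-methoxyphenyl member. The left-hand side of each reaction holds one molecule, a five-membered ring of C8, C7, C10, C1 and O4, with O3 on C10, O6 on C1 and the cyano group on C7. The right-hand side holds two molecules. One is the alpha-oxoketene, an open chain in which C8 bears O4, and C7 bears C10 and the cyano group. The other is carbon monoxide, made up of C1 and O6. The bond changes are the same in both members. O4-C1 and C1-C10 break, and the ring is gone. O4-C8 rises to a double bond, and so does C10-C7. C7-C8 drops to a single bond. C1-O6 rises to a triple bond. The changed group is bonded directly to C8, an atom whose bonds change, on both sides: to a ring carbon on the left, to the carbonyl carbon of the alpha-oxoketene on the right. The propyl group is attached through its methylene end. The 3-methoxyphenyl group is attached through a ring carbon, and its methoxy group stands meta to that carbon, two ring bonds from it.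

A difference of 1.0 kcal/mol or less is too close to call; above that, the lower reaction energy is the more negative or less positive one; the same structures, optimised at B3LYP-D3(BJ)/def2-SVP, are used for both kinds of energy, and the harmonic frequencies come from that level; the reaction energies compared come from the single level B3LYP-D3(BJ)/def2-SVP, for the gas phase; right-hand side less left-hand side, taken between the separate, relaxed molecules of the two sides: that is either member's reaction energy; zero-point correction means adding, for each molecule, the energy that its harmonic vibrations keep at absolute zero. In electronic energy, 23.2 kcal/mol is computed as the reaction energy of the propyl member, 27.7 kcal/mol as that of the 3-methoxyphenyl member; the two differ by 4.5 kcal/mol, with the propyl member the lower. In the zero-point-corrected energy the propyl member shows a reaction energy of 18.9 kcal/mol, the 3-methoxyphenyl member one of 23.4 kcal/mol: the propyl member is lower in reaction energy by 4.5 kcal/mol. On paper, the 3-methoxyphenyl member's reaction forwards and the propyl member's backwards add up to an exchange, whose energy is the 3-methoxyphenyl member's reaction energy less the propyl member's. The propyl member's reaction energy shifts by -4.3 kcal/mol between electronic energy and the zero-point-corrected energy; the 3-methoxyphenyl member's shifts by -4.3 kcal/mol; the difference is +4.5 kcal/mol both times: unchanged to the tenth. Within the class (341 counted pairs from 235 reactions), 0.1 kcal/mol is the median size of a difference's change, 4.3 kcal/mol that of a reaction energy's shift; in eight pairs out of ten the change is 0.2 kcal/mol or less; for the 196 pairs that can be ranked in electronic energy, the ranking in the zero-point-corrected energy is the same in 193, reversed in none and too close to call in 3; that count includes this pair. For a pair of the class that was not counted, estimate the difference in the zero-point-corrected energy by the one in electronic energy; eight times out of ten the two lie within 0.2 kcal/mol; the ranking is kept in 193 of 196 ranked pairs; the 0.1 kcal/mol of a difference compares with 4.3 kcal/mol for a reaction energy on its own: at least double; the 0.2 kcal/mol reflects how the differences scatter, not how accurate the harmonic treatment is. In this pair the difference is the same to the tenth at both settings, within the rule's 0.2 kcal/mol; in electronic energy as in the zero-point-corrected energy, the lower reaction energy belongs to the propyl member.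

How often such an estimate holds was counted on some computed cases of the class; for further cases it may hold less often.

With the geometries unchanged, a better level, ωB97M-V/def2-TZVP, gives electronic reaction energies of +15.4 kcal/mol for the propyl member and +18.0 kcal/mol for the 3-methoxyphenyl member.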